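The case under discussion is `c1coc([C@H:1]2[C@H:3]3[CH:11]=[CH:2][C@H:10]([CH:7]=[CH:4]3)[CH2:5]2)c1>>[cH:2]1[cH:11][cH:3][cH:4][cH:7][cH:10]1.c1coc([CH:1]=[CH2:5])c1`. As drawn, from left to right, this step is a retro-Diels-Alder loss of an alkene from a bicyclooctadiene to an arene. C3-C1 and C10-C5 are the two bonds that have to break, and no bond has to form between atoms that are unconnected in the reactant. Each of these two bonds has a bridgehead of the reactant at one end: C3 and C10 each carry one hydrogen and are linked by three bridges of two carbons. One bridge holds the double bond C11-C2, with C11 on C3 and C2 on C10. Another holds the double bond C7-C4, with C4 on C3 and C7 on C10. The third is saturated, with C1 on C3 and C5 on C10. C1 carries one hydrogen and a furan ring, attached through the ring carbon next to oxygen; C5 carries two hydrogens. C1, C3 and C10 are drawn as stereocentres, and neither product has one. The product side holds two separate molecules. One is benzene, its ring running C2, C11, C3, C4, C7, C10 and back to C2. C3-C11, C3-C4, C2-C10 and C10-C7 are single in the reactant and gain double-bond character. C11-C2 and C7-C4 are double in the reactant and are benzene ring bonds in the product. The other molecule is a furan bearing a vinyl group: C5-C1 rises to a double bond, with C5 as the terminal carbon. A reaction energy is the difference between the separate, relaxed molecules of the two sides; the comparison is of electronic energies in the gas phase; the geometries come from B3LYP-D3(BJ)/def2-SVP and stay the same at both levels. For this step the calculation gives a reaction energy of -7.9 kcal/mol at M06-2X/def2-TZVP and of -3.7 kcal/mol at ωB97M-V/def2-TZVP; that is a shift of +4.2 kcal/mol. In this class, with 149 steps counted, the shift has its median at +3.3 kcal/mol; +2.9 kcal/mol to +3.8 kcal/mol holds eight of ten; this step, one of those counted, lies over that span. With a further step of this class in hand, the estimate of the reaction energy at ωB97M-V/def2-TZVP is the value at M06-2X/def2-TZVP plus 3.3 kcal/mol, allowing 0.5 kcal/mol, as far as that span reaches from the median; the margin tells how well the one level can stand in for the other in this class, not how accurate either is. For this step the rule yields -7.9 kcal/mol plus 3.3 kcal/mol, that is -4.6 kcal/mol, where ωB97M-V/def2-TZVP gives -3.7 kcal/mol; the two values lie 0.9 kcal/mol apart, outside the margin.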